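`CC(=O)[N-:2]/[N+:8](C)=[N:1]/C.COC(=O)O[CH:3]=[CH2:7]`

Two bonds have to be made, N1-C3 and N2-C7, and that claim rests on the reaction as drawn: `CC(=O)[N-:2]/[N+:8](C)=[N:1]/C.COC(=O)O[CH:3]=[CH2:7]>>COC(=O)O[C@@H:3]1[N:1](C)[N:8](C)[N:2](C(C)=O)[CH2:7]1`. Read the drawing with suspicion, atom by atom. In `C/[N:1]=[N+:8](\C)[N-:2]C(C)=O`, N2 bears the acetyl group and a formal negative charge. It is joined to N8, which bears a methyl group and a formal positive charge. N8 is double-bonded to N1, which bears the other methyl group. In `[CH2:7]=[CH:3]OC(=O)OC`, C3 carries the methoxycarbonyloxy group and is double-bonded to C7, a bare methylene end.

The drawn product `COC(=O)O[C@H:3]1[CH2:7][N:2](C(C)=O)[N:8](C)[N:1]1C` holds a five-membered ring. Going round it, one meets N1, N8, N2, C7 and C3 in turn. So N1 is tied to the carbon that bears the oxygen, and N2 to the methylene end. Each of the three nitrogens keeps its group, and the formal charges on N2 and N8 are gone. Nothing is drawn as broken outright: N1-N8 drops to a single bond, and C3-C7 drops to a single bond.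

As drawn, from left to right, this step is a 1,3-dipolar cycloaddition of an azimine to an alkene.

No number deserves belief until its terms are fixed. Energies are given in electronic energy at B3LYP-D3(BJ)/def2-SVP in the gas phase, unless something else is named, and a barrier is counted from the complex of the two partners. In the same spirit, by bond order is meant the Wiberg bond order in the IAO basis, by charge the IAO charge. The path has a single stage.

How far apart do N1 and C3 stand, and N2 and C7, near the start of the stretch? At 3% of the stretch of the path in which the bonds change the electronic energy at B3LYP-D3(BJ)/def2-SVP in the gas phase is 5.3 kcal/mol above the complex of the two partners, with N1-C3 at 2.50 Å (bond order 0.08), N2-C7 at 2.65 Å (0.06).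

Where does the transition state lie? The transition state lies at 50% of the stretch of the path in which the bonds change. Is it an early or a late transition state? Judged by how far the bond changes have come, the transition state is early.

How high is that saddle point? The calculation gives a barrier of 15.1 kcal/mol in electronic energy above the complex of the two partners at B3LYP-D3(BJ)/def2-SVP in the gas phase. Recomputed, the same climb comes out as a barrier of 18.3 kcal/mol in electronic energy above the complex of the two partners at ωB97M-V/def2-TZVP//B3LYP-D3(BJ)/def2-SVP in the gas phase.

Back to N1-C3 and N2-C7: what lengths and bond orders do they reach past the saddle point? At 74% of the stretch of the path in which the bonds change the electronic energy at B3LYP-D3(BJ)/def2-SVP in the gas phase is 4.4 kcal/mol above the complex of the two partners, with N1-C3 at 1.75 Å (bond order 0.78), N2-C7 at 1.86 Å (0.69). The point at 74% of that stretch is not the path's end: its energy stands 37.7 kcal/mol above the minimum at the product end of the path. The whole step carries a reaction energy of -33.3 kcal/mol in electronic energy between the minima at the two ends of the path at B3LYP-D3(BJ)/def2-SVP in the gas phase.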